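At the reactant end of the path two separate molecules lie side by side: `O[C:2](O)=[CH:4][CH:9]=[CH2:7]`, a chain of four carbon atoms in which C2 carries two hydroxyl groups, and methane, `[CH4:6]`. In the chain as drawn, C2 is joined to C4 by a double bond, C4 to C9 by a single bond, and C9 to the terminal methylene carbon C7 by a second double bond. In methane, H6 is bonded to C6. The product is `O[C:2](O)(/[CH:4]=[CH:9]\[CH3:7])[CH3:6]`. Reading the two sides against each other gives the list of changes. The bond C6-H6 breaks. The hydrogen H6 is taken up by the end of the chain, where C7-H6 forms, and the methyl carbon goes to the other end, where C2-C6 forms. Within the chain, C2-C4 drops to a single bond, C4-C9 rises to a double bond, and C7-C9 drops to a single bond. The atoms C2, C4, C9, C7, H6 and C6 are all involved, and at the transition state the reacting atoms form a ring of six atoms.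

The drawn structures leave several things open. How high does the energy stand at the top of the path? Where on the path does the transition state lie? Do the hydrogen transfer and the carbon-carbon bond formation belong to one stage or to separate ones, and which of the bonds has come further at the saddle point?

Two conventions are needed to follow the path. For the energies, the level is B3LYP-D3(BJ)/def2-SVP in the gas phase and the energies are given in electronic energy, unless something else is named; a barrier is counted from the complex of the two partners. For the bonds, bond orders are Wiberg bond orders in the IAO basis.

The place to look on the way up is H6, which sits between its old partner C6 and its new partner C7, while C6 faces C2 across the ring. In the calculation, 26% into the stretch of the path in which the bonds change, the electronic energy at B3LYP-D3(BJ)/def2-SVP in the gas phase stands at 55.6 kcal/mol above the complex of the two partners; C7-H6 is 1.49 Å long (bond order 0.32), C2-C6 is 2.42 Å long (0.17), C6-H6 is 1.35 Å long (0.62).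

The next matter is the location of the saddle point itself. According to the computed path, the transition state lies at 35% of the stretch of the path in which the bonds change, and judged by how far the bond changes have come, the transition state is central. The hydrogen atom is again the thing to inspect there, now with respect to both of its partners: at the transition state, C6-H6 and C7-H6 are about equally far along. For the closure between the methyl carbon and the carbon bearing the hydroxyl groups, at the transition state, C7-H6 is further along than C2-C6. As for the overall course, along the path the bonds change in one stage.

Beyond the saddle point the attention shifts to the methyl carbon C6, to its remaining contact with H6 and to its distance from C2. There, 49% into the stretch of the path in which the bonds change, the electronic energy at B3LYP-D3(BJ)/def2-SVP in the gas phase stands at 56.5 kcal/mol above the complex of the two partners; C7-H6 is 1.13 Å long (bond order 0.81), C2-C6 is 2.31 Å long (0.54), C6-H6 is 1.81 Å long (0.12).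

What remains is the height of the climb. The optimised saddle point corresponds to a barrier in electronic energy above the complex of the two partners at B3LYP-D3(BJ)/def2-SVP in the gas phase that comes to 61.6 kcal/mol. A single-point energy on the same geometries yields a barrier in electronic energy above the complex of the two partners at ωB97M-V/def2-TZVP//B3LYP-D3(BJ)/def2-SVP in the gas phase that comes to 66.3 kcal/mol.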